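Let us put the reactant on the board, `Fc1cc(F)cc(/[CH:4]=[CH:9]/[O:6][CH2:2][CH:5]=[CH2:8])c1`, and read off what sits where. C4 carries the difluorophenyl ring and is doubly bonded to C9. C9 is attached to O6, and O6 is attached to the methylene carbon C2. C2 is joined to C5, and C5 is doubly bonded to the unsubstituted terminal carbon C8. In the product, `Fc1cc(F)cc([C@@H:4]([CH2:8][CH:5]=[CH2:2])[CH:9]=[O:6])c1`, C4 has become a stereocentre that holds the aryl ring, the allyl chain and the aldehyde group. The list of changes is then plain. C4-C8 forms. O6-C2 breaks. C9-O6 rises to a double bond, and so does C2-C5. C4-C9 drops to a single bond, and so does C5-C8. The reacting atoms make a ring of six atoms at the transition state, in the chair shape.

What would one expect with only these drawings in hand? The forecaster reasoned that this is a pericyclic shift with no intermediate, so the path should run in one stage. It thought the aryl group on C4 would stabilise the character developing at that carbon, and that the barrier should therefore be somewhat reduced against an unsubstituted ether. The forecaster argued that the fluorines would help to take up negative charge on the enol ether fragment as the carbon-oxygen bond stretches. For the sequence, it reasoned that the cleavage of O6-C2 should run ahead of the making of C4-C8, since the aryl group could steady C4 without the new bond. The forecaster judged that the transition state would be central.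

Now we walk the path, and we need our conventions before any number goes up. For the energies, barriers are counted from the minimum at the reactant end of the path; unless something else is named they are given in electronic energy, in the gas phase, at B3LYP-D3(BJ)/def2-SVP. For the bonds, by bond order is meant the Wiberg bond order in the IAO basis, by charge the IAO charge.

How high is the top? For the climb the calculation gives a 25.7 kcal/mol barrier in electronic energy above the minimum at the reactant end of the path at B3LYP-D3(BJ)/def2-SVP in the gas phase. On the same geometries the second method yields a 30.8 kcal/mol barrier in electronic energy above the minimum at the reactant end of the path at ωB97M-V/def2-TZVP//B3LYP-D3(BJ)/def2-SVP in the gas phase. Regarding the height, the blind forecast of 26.0 kcal/mol for the barrier in electronic energy above the minimum at the reactant end of the path at B3LYP-D3(BJ)/def2-SVP in the gas phase was 0.3 kcal/mol too high, which counts as a hit.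

Where along the way does that top sit? The blind forecast that the transition state would be central holds: judged by how far the bond changes have come, the transition state is central.

Let us step just past the summit and look at two of the bonds that are drawn differently on the two sides, the new carbon-carbon contact and the departing carbon-oxygen link: at 52% of the stretch of the path in which the bonds change the electronic energy at B3LYP-D3(BJ)/def2-SVP in the gas phase is 23.6 kcal/mol above the minimum at the reactant end of the path, with C4-C8 at 2.24 Å (bond order 0.44), O6-C2 at 2.12 Å (0.23).

Which of the two moves when? The blind forecast that O6-C2 would change before C4-C8 along the path holds: along the path O6-C2 changes before C4-C8.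

Is there any pause on the way? As for the shape of the path, the forecast that the path would run in one stage holds: along the path the bonds change in one stage.

What remains is the product end, where we look once again at the same pair of bonds and at the energy: at 99% of the stretch of the path in which the bonds change the electronic energy at B3LYP-D3(BJ)/def2-SVP in the gas phase is 2.2 kcal/mol below the minimum at the reactant end of the path, with C4-C8 at 1.62 Å (bond order 0.91), O6-C2 at 2.54 Å (0.02).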